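Let us begin with the bonds, and you can check each one against the labelled reaction `C[CH2:3][CH2:8][CH2:6][C:5](C)(O)[NH2:7]>>[H]/[N:7]=[C:5](/C)O.[CH2:8]=[CH2:6].C[CH3:3]`. One new bond forms, C3-H7. Three bonds break: N7-H7, C5-C6 and C8-C3. Beside these, C5-N7 rises to a double bond, and C6-C8 rises to a double bond as well.

What does that do to the molecule? The reactant `C[CH2:3][CH2:8][CH2:6][C:5](C)([NH2:7])O` carries an amino group, a hydroxyl group and a methyl group on C5, and a chain of four carbon atoms runs out from C5 through C6, C8 and C3. The hydrogen H7 leaves the nitrogen and ends up on C3. The chain is severed on either side of the C6 and C8 pair. Three fragments result: `[H]/[N:7]=[C:5](/C)O`, which keeps C5 and N7; `[CH2:8]=[CH2:6]`, made of C6 and C8; and `C[CH3:3]`, which holds C3 and the transferred H7.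

Which atoms take part at the saddle point? Count them with me: H7, N7, C5, C6, C8, C3. At the transition state these reacting atoms form a ring of six atoms.

The saddle point and the minima on both sides of it were optimised at B3LYP-D3(BJ)/def2-SVP in the gas phase. The other levels are single points on those structures. Two questions are open for you now. How high is the barrier of this step? And how does its value differ from one level to another? You need a convention in hand to read any energy: barriers are counted from the minimum at the reactant end of the path; unless something else is named they are given in electronic energy, in the gas phase, at B3LYP-D3(BJ)/def2-SVP.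

Take the shifts to begin with. What does the dispersion term do here? The calculation answers that at B3LYP-D3(BJ)/def2-SVP, in electronic energy, the D3(BJ) dispersion term moves the barrier, counted from the minimum at the reactant end of the path, by 0.8 kcal/mol, which counts as about the same. And what of the other level? In this case, set against B3LYP-D3(BJ)/def2-SVP, M06-2X/def2-TZVP//B3LYP-D3(BJ)/def2-SVP raises the barrier, counted from the minimum at the reactant end of the path, by 9.8 kcal/mol, both in electronic energy in the gas phase.

Now you are ready for the barriers themselves, in that same order of levels: keeping the structures of the saddle point and of the minima on both sides as B3LYP-D3(BJ)/def2-SVP gave them, the barrier in electronic energy above the minimum at the reactant end of the path in the gas phase is 89.8 kcal/mol at B3LYP-D3(BJ)/def2-SVP, 90.6 kcal/mol at B3LYP/def2-SVP and 99.6 kcal/mol at M06-2X/def2-TZVP.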